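What sits on and next to the reacting atoms in `COC(=O)[C:8](/[CH:9]=[N:3]/C(F)F)=[N+:4]=[N-:6]>>COC(=O)[c:8]1[cH:9][n:3](C(F)F)[n:6][n:4]1`? C8 carries the methyl ester group and the diazo group, whose nitrogens are N4, bonded to C8, and the terminal N6. C9 carries one hydrogen and links C8 to the imine nitrogen N3. N3 bears the difluoromethyl group. As drawn, N4 has the formal positive charge and N6 the formal negative one.

The step drawn here, read from left to right, is a ring closure of an alpha-diazoimine to a 1,2,3-triazole.

Which bonds change? N3-N6 forms, joining the imine nitrogen to the terminal nitrogen of the diazo group. N3-C9 and C8-N4 drop to single bonds, and C9-C8 gains double-bond character.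

What is new in the product? The structure `COC(=O)[c:8]1[cH:9][n:3](C(F)F)[n:6][n:4]1` is a five-membered ring. In it, N3 is bonded to C9, to N6 and to the carbon of the difluoromethyl group. The formal charges on N4 and N6 are gone.

On geometries from B3LYP-D3(BJ)/def2-SVP throughout: electronic energies in the gas phase, with barriers from the reactant at its lowest located minimum.

At B3LYP-D3(BJ)/def2-SVP this step's barrier is 10.1 kcal/mol, at B3LYP-D3(BJ)/def2-TZVP 11.1 kcal/mol: a move by +1.0 kcal/mol. Its class, 80 steps computed alike, has a median of +1.0 kcal/mol for that change, with eight of ten from +0.5 kcal/mol to +1.3 kcal/mol: this step lies inside that span. The barrier at B3LYP-D3(BJ)/def2-SVP with the class's median added came within 0.5 kcal/mol of the barrier at B3LYP-D3(BJ)/def2-TZVP in eight of ten or more of these steps: allow for as much on a next step of the class. Left as it stands, this step's 10.1 kcal/mol at B3LYP-D3(BJ)/def2-SVP lies 1.0 kcal/mol from its barrier at B3LYP-D3(BJ)/def2-TZVP; once the median is added the distance is 0.0 kcal/mol (the sum: 11.1 kcal/mol): within the allowance. The 80 steps counted do not include this step.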